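`C[C:4](C)=[N+:9]=[N-:3].CC(=O)N(C)C[C:7]#[CH:5]`

Notes to self on this pair, starting from the drawn structures. The diazo partner in both reactions is `C[C:4](C)=[N+:9]=[N-:3]`: its carbon, C4, carries two methyl groups, N9 is the central nitrogen and N3 the terminal one. The other partner is a terminal alkyne in both: C5 carries a hydrogen and C7 carries a methylene group. The acetyl(methyl)amino member is drawn as `C[C:4](C)=[N+:9]=[N-:3].CC(=O)N(C)C[C:7]#[CH:5]>>CC(=O)N(C)C[C:7]1=[CH:5][C:4](C)(C)[N:9]=[N:3]1`, and the (methoxycarbonyl)methyl member as `C[C:4](C)=[N+:9]=[N-:3].COC(=O)CC[C:7]#[CH:5]>>COC(=O)CC[C:7]1=[CH:5][C:4](C)(C)[N:9]=[N:3]1`.

Reading across the arrow, two bonds form, C4-C5 and N3-C7. C4-N9 drops to a single bond, and C5-C7 is triple on the left and double on the right. The new ring holds five atoms: C7, C5, C4, N9 and N3.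

The one change is what hangs on the methylene at C7: an amide nitrogen with its acetyl and methyl groups in one member, a methylene with a methyl ester in the other. The varied group stands two bonds away from C7, with that methylene in between. It sits on no atom that gains a bond, and right next to none either.

Open questions. What does a change at this distance do to the barrier? How far has each new bond come in each transition state? Where does each reaction end?

Energies now. Unless something else is named, an energy here is an electronic energy at ωB97M-V/def2-TZVP on geometries from B3LYP-D3(BJ)/def2-SVP in the gas phase and a barrier is counted from the separated molecules. For the barrier itself, from the (methoxycarbonyl)methyl member to the acetyl(methyl)amino member the barrier in electronic energy above the separated molecules at ωB97M-V/def2-TZVP//B3LYP-D3(BJ)/def2-SVP in the gas phase goes down by 2.2 kcal/mol, from 11.9 kcal/mol to 9.7 kcal/mol.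

On to the two transition states. By bond order is meant the Wiberg bond order in the IAO basis, at B3LYP-D3(BJ)/def2-SVP. As for the position along the path, the transition state is early in both members.

The varied arm hangs on C7, and N3-C7 is the new bond at that carbon. The other new bond, C4-C5, forms at the hydrogen-bearing end of the alkyne. How far has each of them come in the two members, and how evenly? The two members are about the same in the mean share of their change in bond order that the two forming bonds have made, the share of its change in bond order that C4-C5 has made, the share of its change in bond order that N3-C7 has made and the synchronicity, all at the transition state.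

Next, the end of the step, where both members carry the same ring with the arm on C7. The reaction energy in electronic energy between the separate, relaxed molecules of the two sides at ωB97M-V/def2-TZVP//B3LYP-D3(BJ)/def2-SVP in the gas phase for the acetyl(methyl)amino member, -62.8 kcal/mol, is lower than that for the (methoxycarbonyl)methyl member, -61.4 kcal/mol.

A last look at the two barriers, as the geometry optimisation itself has them. The barrier in electronic energy above the separated molecules at B3LYP-D3(BJ)/def2-SVP in the gas phase for the (methoxycarbonyl)methyl member, 7.6 kcal/mol, and that for the acetyl(methyl)amino member, 7.0 kcal/mol, are about the same.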